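`C[N+:3]([CH-:9][C:7](F)=[CH2:2])=[CH2:4]`

The reactant carries two substituents besides hydrogen, a methyl group on the nitrogen N3 and a fluorine on the vinyl carbon C7, and the reaction as drawn is `C[N+:3]([CH-:9][C:7](F)=[CH2:2])=[CH2:4]>>C[N:3]1[CH:9]=[C:7](F)[CH2:2][CH2:4]1`. The step drawn here, read from left to right, is a 1,5-electrocyclisation of a C-vinyl azomethine ylide. N3 stands in the middle of the ylide unit and bears the formal positive charge. It has three neighbours: the methyl carbon, C4 and C9. To C4, a methylene end, it is joined by a double bond; to C9, by a single bond. C9 holds one hydrogen and the formal negative charge, and it links N3 to C7. C7 bears the fluorine and is joined by a double bond to C2, the other methylene end. The reacting atoms run in the chain C4, N3, C9, C7, C2, five atoms with a methylene carbon at each terminus. C4 and C2 each bear two hydrogens and no other substituent. The fluorine stands one atom in from C2, on the neighbour of the negatively charged carbon, while the methyl group stands one atom in from C4, on the positively charged nitrogen. Between the two methylene ends, the new bond C4-C2 forms. N3-C4 drops to a single bond, C7-C2 drops to a single bond, and C9-C7 rises to a double bond. One bond forms and none breaks. The product, `C[N:3]1[CH:9]=[C:7](F)[CH2:2][CH2:4]1`, is a five-membered ring with no formal charges; its new ring double bond carries the fluorine at C7 and the one hydrogen at C9, and N3 keeps its methyl group. Both barriers are electronic energies in the gas phase, counted from the reactant at its lowest located minimum, on geometries from B3LYP-D3(BJ)/def2-SVP. This step's barrier reads 12.8 kcal/mol at B3LYP-D3(BJ)/def2-SVP and 13.8 kcal/mol at B3LYP-D3(BJ)/def2-TZVP, a move by +1.0 kcal/mol. Over 49 steps of the class, computed alike, that change has a median of +0.5 kcal/mol; its middle eight tenths run from +0.3 kcal/mol to +1.0 kcal/mol: this step lies at the upper edge of that span. Between B3LYP-D3(BJ)/def2-SVP and B3LYP-D3(BJ)/def2-TZVP the class's median move is small, +0.5 kcal/mol: on a next step of this class computed alike it is the allowance that counts: 0.5 kcal/mol around the barrier at B3LYP-D3(BJ)/def2-SVP with the median added, as in eight of ten or more of these steps. For this step too the sum came within the allowance: 13.3 kcal/mol, 0.5 kcal/mol from its barrier at B3LYP-D3(BJ)/def2-TZVP; with nothing added the two barriers lie 1.0 kcal/mol apart; this step is one of the 49 steps counted.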